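The two cases differ in one group. The aldehyde `CC(C)([CH:3]=[O:1])[N+](=O)[O-]` carries a nitro group on the carbon next to the carbonyl carbon C3, and the aldehyde `CC(C)(Cl)C=O` carries a chloro group on that same carbon; the two methyl groups and the partner `C=COB(C)C` stay as they are. For the nitro member the step is drawn as `C[B:2](C)[O:5][CH:9]=[CH2:6].CC(C)([N+](=O)[O-])[CH:3]=[O:1]>>CC(C)([N+](=O)[O-])[C@H:3]([CH2:6][CH:9]=[O:5])[O:1][B:2](C)C`, and the chloro member is drawn alike. Two bonds form, C6-C3 and B2-O1, and O5-B2 breaks; C9-O5 rises to a double bond, and C6-C9 and O1-C3 each drop to a single bond. The varied group stands on none of these atoms: it sits next to C3, an atom that gains a bond.

Two questions are open. What does the exchange of groups do to the barrier, and which of the three bonds differs at the transition state?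

The setting, unless another is named: electronic energy, ωB97M-V/def2-TZVP//B3LYP-D3(BJ)/def2-SVP, the gas phase, with a barrier measured from the separated molecules. Across the pair, the calculation shows that going from the nitro member to the chloro member raises the barrier in electronic energy above the separated molecules at ωB97M-V/def2-TZVP//B3LYP-D3(BJ)/def2-SVP in the gas phase by 2.2 kcal/mol, from 1.8 kcal/mol to 4.0 kcal/mol.

For the bonds at the two saddle points, by bond order is meant the Wiberg bond order in the IAO basis, at B3LYP-D3(BJ)/def2-SVP. How far has C6-C3, the new bond at C3, come in each member? In the optimised structures, C6-C3 at the transition state of the chloro member, 2.26 Å, is shorter than that bond at the transition state of the nitro member, 2.44 Å, and the share of its change in bond order that C6-C3 has made at the transition state of the chloro member, 33%, is larger than that at the transition state of the nitro member, 21%.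

Then comes the bond at the other end of the carbonyl group, B2-O1, where O1 takes up boron. Here B2-O1 at the transition state of the nitro member, 1.64 Å, is longer than that bond at the transition state of the chloro member, 1.57 Å, and the share of its change in bond order that B2-O1 has made at the transition state of the chloro member, 57%, is larger than that at the transition state of the nitro member, 50%. The bond that breaks, O5-B2, remains. In the computed structures, the share of its change in bond order that O5-B2 has made at the transition state of the chloro member, 35%, is larger than that at the transition state of the nitro member, 29%.

B2 carries both the bond that forms to O1 and the bond that breaks to O5, and the two can be read against each other within a member. B2-O1 at the transition state of the nitro member, 1.64 Å, is longer than O5-B2, 1.50 Å, and B2-O1 at the transition state of the chloro member, 1.57 Å, is longer than O5-B2, 1.53 Å.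

How do the three bonds stand against each other inside each member? B2-O1 is further along than C6-C3 at the transition state of the nitro member, and B2-O1 is further along than O5-B2 at the transition state of the nitro member. At the transition state of the chloro member, B2-O1 is further along than C6-C3, and at the transition state of the chloro member, B2-O1 is further along than O5-B2. Of the remaining pair, O5-B2 and C6-C3 are about equally far along at the transition state of the chloro member. As for the place of each saddle point on its path, the transition state of the nitro member is early, and the transition state of the chloro member is central.

Where does the step end in each case? The reaction energy in electronic energy between the separate, relaxed molecules of the two sides at ωB97M-V/def2-TZVP//B3LYP-D3(BJ)/def2-SVP in the gas phase for the nitro member, -29.7 kcal/mol, and that for the chloro member, -28.8 kcal/mol, are about the same.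

Does the B2-O1 distance at the transition state go along with the barrier here?

In this pair the lower barrier in electronic energy above the separated molecules at ωB97M-V/def2-TZVP//B3LYP-D3(BJ)/def2-SVP in the gas phase goes with the longer B2-O1 distance at the transition state.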